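Groups on the reacting atoms, as drawn: `C/[N:8]=[CH:5]/[O:4][C:3](=O)C1OCCO1>>C[N:8]([CH:5]=[O:4])[C:3](=O)C1OCCO1`. As drawn, from left to right, this step is a Mumm rearrangement. One molecule stands on each side, the two are isomers, and neither carries a formal charge. On the left, C3 is a carbonyl carbon that carries O4 and a ring substituent. That substituent is a five-membered ring of three carbons and two oxygens, attached through the carbon lying between the two oxygens. The ring carbon bonded to C3 bears one hydrogen, and C3 itself bears none. O4 joins C3 to C5, so the left side is an ester of the ring's carboxylic acid. C5 bears one hydrogen and is double-bonded to N8, and N8 carries a methyl group. On the right, N8 has three carbon substituents: the methyl group, a formyl group built from C5 and O4, and the acyl group around C3. The product is an imide, with the carbonyl groups at C3 and C5 both sitting on N8. N8-C3 is the new bond, and O4-C3 is lost. C5-O4 rises to a double bond, while C5-N8 drops to a single bond. A reaction energy is the difference between the reactant and the product, each at its lowest located minimum; the energies are electronic, in the gas phase; the geometries come from B3LYP-D3(BJ)/def2-SVP and stay the same at both levels. From B3LYP/def2-SVP to B3LYP-D3(BJ)/def2-SVP this step's reaction energy goes from -21.0 kcal/mol to -22.9 kcal/mol, a shift of -1.9 kcal/mol. Within the class, over 147 counted steps, the same change of level shifts the reaction energy by -2.5 kcal/mol in the median, by -3.3 kcal/mol to -1.1 kcal/mol in eight of ten; among those counted, this step lies inside that span. As to a further step of the class, the class's rule gives its reaction energy at B3LYP-D3(BJ)/def2-SVP as the one at B3LYP/def2-SVP less 2.5 kcal/mol; the margin is 1.4 kcal/mol (how far the span above reaches from its median); the margin is on the shift between the two levels alone, not on how accurate either level is. This step by the rule: -21.0 kcal/mol less 2.5 kcal/mol comes to -23.5 kcal/mol, against -22.9 kcal/mol at B3LYP-D3(BJ)/def2-SVP; the difference, 0.6 kcal/mol, is inside the margin.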